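`C[c:3]1[n:9][n:8][cH:6][n:10][n:7]1.Cl[C:5]#[CH:4]>>C[C@:3]12[N:9]=[N:8][C@H:6]([N:10]=[N:7]1)[CH:4]=[C:5]2Cl`

`C[c:3]1[n:9][n:8][cH:6][n:10][n:7]1.[CH:5]#[CH:4]>>C[C@@:3]12[N:9]=[N:8][C@@H:6]([N:10]=[N:7]1)[CH:4]=[CH:5]2`

One class holds both reactions shown: taken from left to right as drawn, either one is a Diels-Alder reaction of an azine with an alkyne.

The single change between the two structures is the group on C5: a chlorine atom in the chloro member, a hydrogen atom in the hydrogen member. On the left-hand side of each reaction stand two molecules. One is the same azine in both members, a six-membered ring of four nitrogen atoms and two carbon atoms, with a methyl group on one of the carbons. The other is an alkyne. On the right-hand side of each reaction stands one bicyclic molecule, with C3 and C6 as its bridgehead atoms and three bridges between them: N9 and N8, N7 and N10, C5 and C4. Two bonds form, C3-C5 and C6-C4, and no bond is gone. C5-C4, a triple bond on the left-hand side, is a double bond on the right-hand side. In the product, C3-N7, C3-N9, N10-C6 and N8-C6 are drawn as single bonds, N7-N10 and N9-N8 as double bonds. The changed group sits on an atom whose bonds change, on both sides: on the left-hand side on C5 at one end of the triple bond, on the right-hand side on C5 bonded to C3 and C4.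

The structures of reactants and products were optimised once, at B3LYP-D3(BJ)/def2-SVP, and both levels use them; neither the kind of energy nor the medium changes: each number is an electronic reaction energy in the gas phase; two reaction energies within 1.0 kcal/mol of each other are too close to call; otherwise the more negative one is named as the lower; right-hand side less left-hand side, taken between the separate, relaxed molecules of the two sides: that is either member's reaction energy. Taken at B3LYP-D3(BJ)/def2-SVP, the reaction energy is -45.6 kcal/mol in the chloro member's case and -41.8 kcal/mol in the hydrogen member's; the two differ by 3.8 kcal/mol, with the chloro member the lower. The chloro member's reaction energy at B3LYP-D3(BJ)/def2-TZVP amounts to -40.8 kcal/mol, the hydrogen member's to -37.1 kcal/mol; the difference comes to 3.7 kcal/mol, and the lower value belongs to the chloro member. On paper, the hydrogen member's reaction forwards and the chloro member's backwards add up to an exchange, whose energy is the hydrogen member's reaction energy less the chloro member's. Between B3LYP-D3(BJ)/def2-SVP and B3LYP-D3(BJ)/def2-TZVP the shifts in reaction energy are +4.8 kcal/mol for the chloro member, +4.7 kcal/mol for the hydrogen member; the difference between the two changes by 0.1 kcal/mol, from +3.8 kcal/mol to +3.7 kcal/mol. Within the class (100 counted pairs from 84 reactions), this change of level shifts a reaction energy by 4.9 kcal/mol and the difference within a pair by 0.6 kcal/mol, median sizes; in eight pairs out of ten the difference changes by at most 1.0 kcal/mol; ranking is possible at B3LYP-D3(BJ)/def2-SVP for 82 pairs: at B3LYP-D3(BJ)/def2-TZVP the ranking comes out the same in 77, opposite in none, too close to call in 5; this pair is one of the pairs counted for the class. Looking ahead to the next pair of this class, take the difference as it stands at B3LYP-D3(BJ)/def2-SVP and use that value at B3LYP-D3(BJ)/def2-TZVP: eight pairs out of ten stay within 1.0 kcal/mol; in 77 of the 82 ranked pairs the lower member stays the same; one reaction energy alone shifts by 4.9 kcal/mol in the median, at least double the 0.6 kcal/mol of a difference; the accuracy of either level is not what these counts test. This pair: a change of 0.1 kcal/mol in the difference, within the 1.0 kcal/mol that covers eight pairs in ten; the chloro member stays the lower member, at B3LYP-D3(BJ)/def2-SVP and at B3LYP-D3(BJ)/def2-TZVP.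

How often such an estimate holds was counted on some computed cases of the class; for further cases it may hold less often.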